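How do I read this reaction from its structures and follow it along the path?

Let us begin with the drawing itself: `[CH:4]#[N+:9][CH2-:6].C[C:8](C)=[N:2]CC#N>>C[C:8]1(C)[CH:4]=[N:9][CH2:6][N:2]1CC#N`. In the nitrile ylide, `[CH:4]#[N+:9][CH2-:6]`, C4 carries one hydrogen and is triple-bonded to N9, which bears the formal positive charge. N9 is joined in turn to C6, a methylene end that bears the formal negative charge. In the imine, `C[C:8](C)=[N:2]CC#N`, C8 carries two methyl groups and is double-bonded to N2, and N2 carries a methylene group with a cyano group on it.

Now look at the right-hand side. The product, `C[C:8]1(C)[CH:4]=[N:9][CH2:6][N:2]1CC#N`, holds a five-membered ring. Walking round it, we meet C8, C4, N9, C6 and N2. The two methyl groups are still on C8, and the methylene group with its cyano group is still on N2. Two new bonds are drawn: C4-C8 forms and C6-N2 forms, so the ring closes through both of them. C8-N2 drops to a single bond, and C4-N9 drops from a triple to a double bond.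

The step drawn here, read from left to right, is a 1,3-dipolar cycloaddition of a nitrile ylide to an imine.

To follow the path, we need two conventions. The level is B3LYP-D3(BJ)/def2-SVP in the gas phase and the energies are given in electronic energy, unless something else is named; a barrier is counted from the complex of the two partners. Charges are IAO charges and bond orders are Wiberg bond orders in the IAO basis.

Now keep your eye on the pairs of atoms that become bonded, C4 with C8 and C6 with N2. At 25% of the stretch of the path in which the bonds change the electronic energy at B3LYP-D3(BJ)/def2-SVP in the gas phase is 10.9 kcal/mol above the complex of the two partners, with C4-C8 at 2.34 Å (bond order 0.20), C6-N2 at 2.54 Å (0.13).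

Where on the path does the transition state lie? The transition state comes at 36% of the stretch of the path in which the bonds change.

How far have the two forming bonds changed at that transition state? The two forming bonds have made 28% of their change in bond order at the transition state, on average: by that measure (under 40% early, over 60% late) it is early; where it lies on the way, in per cent of the stretch, is another measure.

How high does the transition state stand? The climb comes out as a 12.1 kcal/mol barrier in electronic energy above the complex of the two partners at B3LYP-D3(BJ)/def2-SVP in the gas phase. Beside it stands a 13.2 kcal/mol barrier in electronic energy above the complex of the two partners at ωB97M-V/def2-TZVP//B3LYP-D3(BJ)/def2-SVP in the gas phase.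

Now take the same pairs, C4 with C8 and C6 with N2, on the other side of the transition state. At 75% of the stretch of the path in which the bonds change the electronic energy at B3LYP-D3(BJ)/def2-SVP in the gas phase is 13.2 kcal/mol below the complex of the two partners, with C4-C8 at 1.70 Å (bond order 0.85), C6-N2 at 2.04 Å (0.70). At 75% of that stretch the path is not yet at its end: the energy there lies 38.5 kcal/mol above the minimum at the product end of the path. The step as a whole has a reaction energy in electronic energy between the minima at the two ends of the path at B3LYP-D3(BJ)/def2-SVP in the gas phase that comes to -51.7 kcal/mol.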